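In `N[N:1]([CH:4]=O)[CH2:8]N>>N/[N:1]=[CH:8]\N.O=[CH2:4]` the bond to be made is C4-H8, and the bonds to be broken are C8-H8 and N1-C4. Its class: steps of two public data sets, computed anew, in which bonds between the same elements form, break and change their order in the same pattern. The reactant, `N[CH2:8][N:1](N)[CH:4]=O`, is an open-chain formamide whose nitrogen N1 carries three substituents: the formyl carbon C4, an amino group and the methylene carbon C8. N1 bears no hydrogen. C4 bears a doubly bonded oxygen and one hydrogen. C8 bears another amino group and two hydrogens; H8 is one of these, and the other stays on C8 through the step. The reactant holds no ring and no formal charge. Neither amino group takes part in a bond that changes: each stays on the atom that carries it, N1 or C8. The oxygen on C4 keeps its double bond on both sides of the arrow. The step is a fragmentation of one molecule into two, with no partner: H8 leaves C8 and ends on C4, and C4 leaves N1. At the saddle point the reacting atoms N1, C4, H8 and C8 form a ring of four atoms. The C8-N1 bond, single in the reactant, rises to a double bond, and this double bond is what is new in `N/[CH:8]=[N:1]\N`, where C8 now bears its amino group and one hydrogen and N1 its amino group alone. The departing carbon C4 ends in `C=O`, formaldehyde, and now bears the oxygen, its own hydrogen and the former H8. Barriers from the minimum at the reactant end of the path, in electronic energy, in the gas phase, on geometries optimised at B3LYP-D3(BJ)/def2-SVP. At M06-2X/def2-TZVP this step's barrier is 71.4 kcal/mol, at ωB97M-V/def2-TZVP 70.6 kcal/mol: a move by -0.8 kcal/mol. In its class, 86 steps computed alike, the same change comes to -1.1 kcal/mol in the median and to between -2.0 kcal/mol and -0.3 kcal/mol in eight of ten: this step lies inside that span. What to allow for on a next step of this class computed alike: 0.9 kcal/mol around the barrier at M06-2X/def2-TZVP with the class's median added, as in eight of ten or more of these steps. For this step too the sum came within the allowance: 70.3 kcal/mol, 0.3 kcal/mol from its barrier at ωB97M-V/def2-TZVP; with nothing added the two barriers lie 0.8 kcal/mol apart; this step is itself among the 86 steps counted.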